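Two bonds have to be made in `[N-:2]=[N+:5]=[O:4].C[Si](C)(C)[C:9]#[CH:6]>>C[Si](C)(C)[c:9]1[n:2][n:5][o:4][cH:6]1`, O4-C6 and N2-C9, and none has to be broken.

The step drawn here, read from left to right, is a 1,3-dipolar cycloaddition of nitrous oxide to an alkyne.

What are the two molecules on the left? Nitrous oxide, `[N-:2]=[N+:5]=[O:4]`, is a chain of three atoms with N5 in the middle, drawn with a double bond to N2 on one side and a double bond to O4 on the other. N2 carries a formal negative charge and N5 a formal positive one. The alkyne, `[CH:6]#[C:9][Si](C)(C)C`, has a triple bond between C6 and C9.

What sits at the reacting atoms? C9 carries a trimethylsilyl group, joined through silicon, and C6 carries a hydrogen. N2 and O4 are each bonded to N5 alone.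

What stands on the right? One molecule, `C[Si](C)(C)[c:9]1[cH:6][o:4][n:5][n:2]1`, a ring of five atoms in the sequence C9, N2, N5, O4, C6, drawn with no formal charges. The triple bond C6-C9 of the alkyne is a ring bond here.

The two levels differ in how the energy is computed, not in the structures: the geometries are those of B3LYP-D3(BJ)/def2-SVP; each reaction energy is taken between the separate, relaxed molecules of the two sides; the comparison is of electronic energies in the gas phase. The reaction energy of this step is -36.8 kcal/mol at M06-2X/def2-TZVP, -39.4 kcal/mol at ωB97M-V/def2-TZVP: the reaction energy shifts by -2.6 kcal/mol. Among the 119 steps counted for this class, shifts run from -3.9 kcal/mol to -3.0 kcal/mol in eight cases of ten, with a median of -3.3 kcal/mol; this step is among those counted and lies over that span. As to a further step of the class, take 3.3 kcal/mol off the value at M06-2X/def2-TZVP, and the result estimates that step's reaction energy at ωB97M-V/def2-TZVP, allowing 0.6 kcal/mol, as far as that span reaches from the median; what the margin covers is the shift's spread among the counted steps, not the error of either level. For this step the rule yields -36.8 kcal/mol less 3.3 kcal/mol, that is -40.1 kcal/mol; the calculation at ωB97M-V/def2-TZVP has -39.4 kcal/mol, 0.7 kcal/mol away, outside the margin; without the median shift the two values lie 2.6 kcal/mol apart.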